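A: The forecaster thought first of a fragmentation. The molecule is `CNNC(C)(C)CO`, and the whole step is `C[NH:2][NH:9][C:1](C)(C)[CH2:3]O>>C/[N:2]=[NH+:9]\[C-:1](C)C.O[CH3:3]`. H2 leaves N2 and goes to C3, C1-C3 breaks, and `CO` departs from `C/N=[NH+]\[C-](C)C`.

B: What did it make of the energy balance?

A: The forecaster reasoned that the step should cost energy. It reasoned that a charge-separated product would not repay the sigma bonds that are given up. It also thought that the hydrogen would have to cross an awkward small cyclic array.

B: And what did that mean for the saddle point?

A: The forecaster inferred that the transition state should look like the products. It expected a late transition state. H2 was expected to lie closer to C3 than to N2. The new bond to C3 should then be only a little stretched, and the old bond to N2 should be much elongated. The forecaster concluded that the barrier should exceed that of an ordinary pericyclic hydrogen shift.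

B: Then let us go through the geometry. Where does the hydrogen start?

A: The optimised structures have N2-H2 measuring 1.02 Å at the reactant end of the path and C3-H2 measuring 1.11 Å at the product end of the path. These are the two resting values for H2.

B: How close is H2 to the carbon at the saddle point?

A: The calculation finds C3-H2 measuring 1.49 Å at the transition state. On that distance, the forecast of 1.32 Å for C3-H2 was 0.17 Å too short.

B: And on the nitrogen side?

A: There the structure shows N2-H2 measuring 1.22 Å. The forecast of 1.42 Å for N2-H2 was 0.20 Å too long.

B: What about the carbon-carbon bond?

A: It begins with C1-C3 measuring 1.55 Å at the reactant end of the path, and the saddle point has C1-C3 measuring 2.68 Å at the transition state.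

B: Which motion carries the system over the top?

A: The saddle point has a single imaginary frequency of 1074i cm-1. Within that mode, C3-H2 makes up 54% of the stretching of the three forming and breaking bonds in the imaginary mode and N2-H2 makes up 46% of the stretching of the three forming and breaking bonds in the imaginary mode.

B: Lengths are one gauge. How far have the bonds come electronically?

A: A word on definitions: the charges are IAO charges and the bond orders are of Wiberg's kind, in the IAO basis, at B3LYP-D3(BJ)/def2-SVP. For the hydrogen, C3-H2 stands at 44% of its change in bond order at the transition state and N2-H2 stands at 42% of its change in bond order. For the carbon skeleton, C1-C3 stands at 71% of its change in bond order.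

B: And over all three?

A: In the computed bond orders, the three forming and breaking bonds have made 52% of their change in bond order on average. As to the place of the saddle point on the path, the blind forecast that the transition state would be late does not hold: this is a central transition state.

B: Now the energies. What is the convention?

A: Here barriers are counted from the minimum at the reactant end of the path; unless something else is named they are given in electronic energy, in the gas phase, at M06-2X/def2-TZVP//B3LYP-D3(BJ)/def2-SVP. The two ends of the path are separated by a 33.2 kcal/mol reaction energy in electronic energy between the minima at the two ends of the path at M06-2X/def2-TZVP//B3LYP-D3(BJ)/def2-SVP in the gas phase.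

B: How high is the climb?

A: The computed profile shows a 75.5 kcal/mol barrier in electronic energy above the minimum at the reactant end of the path at M06-2X/def2-TZVP//B3LYP-D3(BJ)/def2-SVP in the gas phase. Against this height, the blind forecast of 62.0 kcal/mol for the barrier in electronic energy above the minimum at the reactant end of the path at M06-2X/def2-TZVP//B3LYP-D3(BJ)/def2-SVP in the gas phase was 13.5 kcal/mol too low.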